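Start with what sits on the reacting atoms in `CC(C)(C)/[CH:4]=[CH:2]/[CH2:5][S@@:9](C)=[O:8]>>CC(C)(C)[C@H:4]([O:8][S:9]C)[CH:2]=[CH2:5]`. C4 carries a tert-butyl group and one hydrogen, and it is the outer end of the carbon-carbon double bond. C2, the other alkene carbon, carries one hydrogen, and its two carbon neighbours are C4 and C5. C5 is a methylene group, and it links C2 to sulfur. S9 carries a methyl group and O8, and the drawing gives this sulfur a fixed configuration. The double bond is drawn trans, with the tert-butyl group on one alkene carbon and the methylene group on the other.

As drawn, from left to right, this step is a [2,3]-sigmatropic rearrangement of an allylic sulfoxide or selenoxide (the Mislow-Evans type).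

Going in, the starting material `C[S@@:9](=[O:8])[CH2:5]/[CH:2]=[CH:4]/C(C)(C)C` is a sulfoxide. Coming out, the product `[CH2:5]=[CH:2][C@@H:4]([O:8][S:9]C)C(C)(C)C` is a sulfenate ester, an isomer of the starting material with the same atoms joined in a new way. Keep track of the atoms one bond at a time. C4-O8 forms, and it is the one new bond between heavy atoms. C5-S9 breaks, and this cuts the sulfur away from the methylene carbon. S9-O8 drops to a single bond, and the sulfur stays attached to that oxygen and keeps its methyl group. C2-C5 rises to a double bond, and C4-C2 drops to a single bond.

Now read the product the same way. The alkene has shifted by one position, and C5 is now a terminal methylene end of it. C2 still carries its one hydrogen. C4 now carries four different groups: the tert-butyl group, its hydrogen, O8 and the vinyl carbon C2, and the drawing gives it a fixed configuration. S9 has two neighbours, O8 and the methyl carbon, and the stereocentre on sulfur is gone. Neither drawn molecule holds a ring. At the saddle point the reacting atoms form a ring of five atoms: C4, C2, C5, S9 and O8.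

A bond's progress is the share made of its change in Wiberg bond order from end to end of the path; the energies, electronic, in the gas phase, at B3LYP-D3(BJ)/def2-SVP, count from the minimum at the reactant end of the path. This step's barrier is 11.1 kcal/mol and its reaction energy -9.7 kcal/mol. The saddle point has C4-O8 at 2.09 Å (bond order 0.34) and C5-S9 at 2.48 Å (bond order 0.34). At the saddle point the two forming and breaking bonds have come 46% of their way on the mean; its class, 96 steps computed alike, has a median of 45%, with eight of ten from 39% to 49%: this step lies inside that span. Of these steps the half with a reaction energy of -10.2 kcal/mol or under has its saddle points at a median of 43%, the other half at 47%: in this class the bonds have come less far at the saddle points of the more downhill steps; this step is of the less downhill half. Beside two other classes computed alike, from the most downhill on, each with its median reaction energy and the median of how far the bonds have come at its saddle points: 84 steps of the kind a gas-phase insertion of a singlet carbene into the O-H bond of a single alcohol molecule: -62.1 kcal/mol, 50%; this step's own class, 96 steps: -10.2 kcal/mol, 45%; 494 steps of the kind a retro-hetero-Diels-Alder loss of carbon dioxide from a 3,6-dihydro-2-pyranone to a diene: -0.4 kcal/mol, 53%. Within 6 points of the median of this step's class: there lie eight of ten or more of its steps, and so much a next step of the class has to allow for; less far the more downhill that next step is. The def2-SVP basis is too small for the bonds of oxidised sulfur. On the same geometries the more reliable ωB97M-V/def2-TZVP gives this step a barrier of 23.7 kcal/mol and a reaction energy of -0.1 kcal/mol. At ωB97M-V/def2-TZVP the median reaction energy for this step's class would be about -1 kcal/mol in place of -10.2 kcal/mol. By experiment, the equilibrium between an allylic sulfoxide and its sulfenate usually lies on the side of the sulfoxide.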